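Take two rings, `C[N:8]1[C:1](=[O:9])[C:2](=O)[C:7](Cl)=[C:4]1c1ccc([N+](=O)[O-])cc1` and `C[N:8]1[C:1](=[O:9])[C:2](=O)[C:7](Cl)=[C:4]1c1c(F)c(F)c(F)c(F)c1F`. Each is a five-membered ring of N8, C1, C2, C7 and C4. N8 carries a methyl group, C1 and C2 each carry a carbonyl oxygen, and C7 carries chlorine. The one difference stands on C4: a 4-nitrophenyl group in one member, a pentafluorophenyl group in the other.

What must break? The step is drawn as `C[N:8]1[C:1](=[O:9])[C:2](=O)[C:7](Cl)=[C:4]1c1ccc([N+](=O)[O-])cc1>>C/[N:8]=[C:4](\c1ccc([N+](=O)[O-])cc1)[C:7](Cl)=[C:2]=O.[C-:1]#[O+:9]`, and the pentafluorophenyl member is drawn alike. N8-C1 breaks and C1-C2 breaks in the same step, and C1 leaves with O9 as carbon monoxide. N8-C4 rises to a double bond, C2-C7 rises to a double bond, C1-O9 rises to a triple bond, and C7-C4 drops to a single bond. The ring opens to a chain with a ketene end. The varied group therefore sits on an atom that keeps all its neighbours, and that atom is bonded to N8, which loses C1.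

What should the change of group do to the barrier? The forecaster reasoned that two ortho fluorines would push the pentafluorophenyl ring out of the plane of the five-membered ring. It expected the 4-nitrophenyl ring to lie closer to coplanar and to conjugate with the C4-C7 double bond. The forecaster thought that this double bond would be partly lost on the way to the transition state, so that the flat ring would give up the greater stabilisation. It also expected the pentafluorophenyl group to swing away from the methyl group and the chlorine as the ring opened. The forecaster judged that the electronic effects of the two groups would largely cancel. It concluded that the pentafluorophenyl member would have the lower barrier, and it guessed a figure for the gap.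

Energies are given in electronic energy at ωB97M-V/def2-TZVP//B3LYP-D3(BJ)/def2-SVP in the gas phase, unless something else is named, and a barrier is counted from the reactant at its lowest located minimum. On the direction of the effect, the blind forecast that the pentafluorophenyl member would have the lower barrier holds: the barrier in electronic energy above the reactant at its lowest located minimum at ωB97M-V/def2-TZVP//B3LYP-D3(BJ)/def2-SVP in the gas phase for the 4-nitrophenyl member, 46.7 kcal/mol, is higher than that for the pentafluorophenyl member, 45.6 kcal/mol. The blind forecast of 1.5 kcal/mol for the gap by which the pentafluorophenyl member would lie below the other, both barriers taken in electronic energy above the reactant at its lowest located minimum at ωB97M-V/def2-TZVP//B3LYP-D3(BJ)/def2-SVP in the gas phase, came out 0.4 kcal/mol too large, which counts as a hit. Member against member, the barrier in electronic energy above the reactant at its lowest located minimum at ωB97M-V/def2-TZVP//B3LYP-D3(BJ)/def2-SVP in the gas phase of the 4-nitrophenyl member lies 1.1 kcal/mol above that of the pentafluorophenyl member.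

How far has each member come at its transition state? By bond order is meant the Wiberg bond order in the IAO basis, by charge the IAO charge, at B3LYP-D3(BJ)/def2-SVP. The transition state is late in both members.

C4 is bonded to N8, and N8-C1 breaks at N8. What of N8-C1, of C1-C2 and of the charges on N8, C1 and C2? The two members are about the same in the N8-C1 distance, the C1-C2 distance, the charge on N8, the charge on C1 and the charge on C2, all at the transition state.

Where does the step end? Each member ends with carbon monoxide and its open chain, and the reaction energy in electronic energy between the separate, relaxed molecules of the two sides at ωB97M-V/def2-TZVP//B3LYP-D3(BJ)/def2-SVP in the gas phase for the pentafluorophenyl member, 33.5 kcal/mol, is lower than that for the 4-nitrophenyl member, 34.9 kcal/mol.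

The geometries themselves come from a second method, and there the barrier in electronic energy above the reactant at its lowest located minimum at B3LYP-D3(BJ)/def2-SVP in the gas phase for the pentafluorophenyl member, 48.2 kcal/mol, is lower than that for the 4-nitrophenyl member, 49.7 kcal/mol.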